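Look first at what surrounds the reacting atoms in `Cc1ccc[n:6]c1.COC[CH2:9][Br:1]>>COC[CH2:9][n+:6]1cccc(C)c1.[Br-:1]`. N6 is the nitrogen of a six-membered ring, and a methyl group stands on the ring with one ring carbon between it and N6. C9 carries two hydrogens and Br1, and its other neighbour is a carbon that bears the methoxy group. The step drawn here, read from left to right, is a Menshutkin-type alkylation of an azine at nitrogen by an alkyl halide. What must change? N6-C9 forms and C9-Br1 breaks, so the ring nitrogen ends with a formal positive charge and bromine ends as bromide.

What would you forecast from these structures alone? The forecaster reasoned that the methyl group would raise the nucleophilicity of N6 slightly and trim the barrier a little. It reasoned that C9, as a primary carbon, should be open to backside attack. The oxygen was thought to make C9 a bit more attractive and to disfavour positive charge on that fragment, and these two effects should largely cancel. Bromide was expected to leave easily. For the whole step, the forecaster expected a strong nitrogen-carbon bond to replace a weaker carbon-bromine bond. It expected the polar medium to stabilise both ions. It reasoned that counting from neutral molecules to separated ions would temper the gain. The forecaster expected the step to run downhill on balance.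

How high is the climb, then? What follows is electronic energy at ωB97M-V/def2-TZVP on geometries from B3LYP-D3(BJ)/ma-def2-SVP (with p functions on hydrogen) in a conductor-like polarizable continuum model of acetonitrile wherever nothing else is named, with each barrier counted from the separated molecules; the geometries were optimised in that medium too. The calculation finds a 17.3 kcal/mol barrier in electronic energy above the separated molecules at ωB97M-V/def2-TZVP//B3LYP-D3(BJ)/ma-def2-SVP (with p functions on hydrogen) in a conductor-like polarizable continuum model of acetonitrile. On that climb, the blind forecast of 22.0 kcal/mol for the barrier in electronic energy above the separated molecules at ωB97M-V/def2-TZVP//B3LYP-D3(BJ)/ma-def2-SVP (with p functions on hydrogen) in a conductor-like polarizable continuum model of acetonitrile came out 4.7 kcal/mol too high.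

Now walk through the kinds of energy, one at a time. With zero-point energy in the count, you have a 17.7 kcal/mol barrier in electronic energy with zero-point energy above the separated molecules at ωB97M-V/def2-TZVP//B3LYP-D3(BJ)/ma-def2-SVP (with p functions on hydrogen) in a conductor-like polarizable continuum model of acetonitrile. Enthalpy brings an 18.0 kcal/mol barrier in enthalpy above the separated molecules at ωB97M-V/def2-TZVP//B3LYP-D3(BJ)/ma-def2-SVP (with p functions on hydrogen) in a conductor-like polarizable continuum model of acetonitrile. The harmonic treatment of free energy comes to a 28.5 kcal/mol barrier in free energy (harmonic, 1 atm) above the separated molecules at ωB97M-V/def2-TZVP//B3LYP-D3(BJ)/ma-def2-SVP (with p functions on hydrogen) in a conductor-like polarizable continuum model of acetonitrile.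

And the soft vibrations? The treatment of low modes after Grimme gives each vibration an entropy between that of a harmonic oscillator and that of a free rotor, closer to the rotor the softer the vibration, while zero-point energy and enthalpy stay harmonic. Applied here, it gives a 30.2 kcal/mol barrier in free energy (low modes after Grimme, 1 atm) above the separated molecules at ωB97M-V/def2-TZVP//B3LYP-D3(BJ)/ma-def2-SVP (with p functions on hydrogen) in a conductor-like polarizable continuum model of acetonitrile.

The standard state comes next. Under the other standard state, the harmonic treatment stands at a 26.6 kcal/mol barrier in free energy (harmonic, 1 M) above the separated molecules at ωB97M-V/def2-TZVP//B3LYP-D3(BJ)/ma-def2-SVP (with p functions on hydrogen) in a conductor-like polarizable continuum model of acetonitrile. The low-mode treatment there stands at a 28.3 kcal/mol barrier in free energy (low modes after Grimme, 1 M) above the separated molecules at ωB97M-V/def2-TZVP//B3LYP-D3(BJ)/ma-def2-SVP (with p functions on hydrogen) in a conductor-like polarizable continuum model of acetonitrile.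

Where does the count begin? Move the start of the count, and you get a 21.2 kcal/mol barrier in electronic energy above the complex of the two partners at ωB97M-V/def2-TZVP//B3LYP-D3(BJ)/ma-def2-SVP (with p functions on hydrogen) in a conductor-like polarizable continuum model of acetonitrile. The free-energy counterpart is a 24.0 kcal/mol barrier in free energy (harmonic, 1 atm) above the complex of the two partners at ωB97M-V/def2-TZVP//B3LYP-D3(BJ)/ma-def2-SVP (with p functions on hydrogen) in a conductor-like polarizable continuum model of acetonitrile. With the low modes treated as above, the calculation has a 22.4 kcal/mol barrier in free energy (low modes after Grimme, 1 atm) above the complex of the two partners at ωB97M-V/def2-TZVP//B3LYP-D3(BJ)/ma-def2-SVP (with p functions on hydrogen) in a conductor-like polarizable continuum model of acetonitrile. How far apart do the two zeros lie? Counted from the complex of the two partners the barrier in electronic energy at B3LYP-D3(BJ)/ma-def2-SVP (with p functions on hydrogen) in a conductor-like polarizable continuum model of acetonitrile is 4.6 kcal/mol higher than counted from the separated molecules. One caution: in a basis of this size each partner borrows the other's basis functions once the two are close, which lowers the complex and the transition state by a few kcal/mol against the separated molecules (basis-set superposition).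

Where does the step lead? The path ends at a reaction energy of -21.1 kcal/mol in electronic energy between the minima at the two ends of the path at ωB97M-V/def2-TZVP//B3LYP-D3(BJ)/ma-def2-SVP (with p functions on hydrogen) in a conductor-like polarizable continuum model of acetonitrile. The geometry method yields a reaction energy of -25.0 kcal/mol in electronic energy between the minima at the two ends of the path at B3LYP-D3(BJ)/ma-def2-SVP (with p functions on hydrogen) in a conductor-like polarizable continuum model of acetonitrile. The two sides differ by a reaction energy of -19.8 kcal/mol in electronic energy between the separate, relaxed molecules of the two sides at ωB97M-V/def2-TZVP//B3LYP-D3(BJ)/ma-def2-SVP (with p functions on hydrogen) in a conductor-like polarizable continuum model of acetonitrile. The blind forecast of -10.0 kcal/mol for the reaction energy in electronic energy between the separate, relaxed molecules of the two sides at ωB97M-V/def2-TZVP//B3LYP-D3(BJ)/ma-def2-SVP (with p functions on hydrogen) in a conductor-like polarizable continuum model of acetonitrile came out 9.8 kcal/mol too high.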